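The bonds to make in `CC(C)/[CH:9]=[S+:4]/[O-:7].CC(=O)OC[C:6]#[C:8]C>>CC(=O)OC[C:6]1=[C:8](C)[C@H:9](C(C)C)[S:4][O:7]1` are C9-C8 and O7-C6. C9-S4 drops to a single bond and C8-C6 drops to a double bond. Nothing is severed outright: C9 stays joined to S4, S4 stays joined to O7, and C6 stays joined to C8.

What does each reactant bring to these bonds? The molecule `CC(C)/[CH:9]=[S+:4]/[O-:7]` is an open chain of three atoms, C9, S4 and O7. C9 carries a hydrogen and an isopropyl group and is double-bonded to S4; S4 bears a formal positive charge, and O7, singly bonded to it, bears a formal negative one. The molecule `C[C:8]#[C:6]COC(C)=O` brings the triple bond C6-C8. A methyl group stands on C8, and a methylene group stands on C6, with the oxygen of an acetate ester attached to it.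

Which end meets which? C9 bonds to C8, the carbon with the methyl group, and O7 bonds to C6, the carbon with the methylene group. The two ends of the chain reach the two ends of the triple bond. At the transition state the reacting atoms form a ring of five atoms: C6, C8, C9, S4 and O7. The product is `CC(=O)OC[C:6]1=[C:8](C)[C@H:9](C(C)C)[S:4][O:7]1`, and its ring runs from O7 to C6, C8, C9 and S4, and back to O7.

What does each ring atom hold in the product as drawn? C9 holds a hydrogen, the isopropyl group, S4 and C8: four different neighbours, which make it a stereocentre. C8 holds the methyl group and C9, and is double-bonded to C6. C6 holds O7 and the methylene group. S4 and O7 are drawn without formal charges. The ester group stays outside the ring, unchanged as drawn.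

How high is the pass that leads to this ring?

No structure was relaxed in a solvent: each number there rests on single points at the gas-phase geometries and is set against the gas phase; energies are electronic, at B3LYP-D3(BJ)/def2-SVP, the barrier counted from the complex of the two partners; 0.5 kcal/mol or less counts as about the same.

The calculation gives this ring closure a barrier of 17.4 kcal/mol in the gas phase.

The conductor-like model raises the barrier by 1.9 kcal/mol in acetonitrile and raises it by 1.0 kcal/mol in toluene.

SMD raises the barrier by 2.0 kcal/mol in acetonitrile and raises it by 1.2 kcal/mol in toluene.

Which of the two continuum models is used, the conductor-like one or SMD, moves the barrier by no more than 0.5 kcal/mol for either solvent.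

By charge is meant the IAO charge.

The labelled atoms are C9, S4 and O7 of the open chain and C6 and C8 of the triple bond; at them C9-C8 and O7-C6 form, C9-S4 drops to a single bond and C8-C6 drops to a double bond, while S4-O7 is drawn single on both sides.

Signs aside, the labelled atoms bear 0.40 e less charge at the transition state than at the reactant end of the path.

Take 100 steps computed alike whose labelled atoms bear over 0.10 e less charge, signs aside, at the transition state: acetonitrile in the conductor-like model lowers the barrier in 31 of them, leaves it about the same in 35 and raises it in 34; this step is among the 34 with the higher barrier; in SMD acetonitrile raises this step's barrier. A basis as small as def2-SVP describes oxidised sulfur poorly. On the same geometries the more reliable ωB97M-V/def2-TZVP gives this step a gas-phase barrier of 25.1 kcal/mol.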